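How high is the barrier for `COC(OC)[C@H:1]([CH:5]=[CH2:2])[O:4][C:6](C)=[NH:3]>>COC(OC)/[CH:1]=[CH:5]\[CH2:2][NH:3][C:6](C)=[O:4]`, and what does its transition state look like?

The forecaster reasoned from the two structures alone that the driving force would be strong, since an amide would take the place of an imidate. The step drawn here, read from left to right, is a [3,3]-sigmatropic rearrangement of an allylic imidate to an amide (the Overman type).

Let us read the drawing slowly, as you could at your own desk. In the reactant, C1 carries O4, the dimethoxymethyl group and a vinyl group made of C5 and C2. O4 is joined to C6, which carries a methyl group and is double-bonded to N3. Follow the chain from N3 through C6, O4, C1 and C5 to C2 and you have counted six atoms. The two ends of that chain are the atoms that become bonded, so N3-C2 forms and O4-C1 breaks. C6-O4 rises to a double bond, and so does C1-C5. N3-C6 and C5-C2 each drop to a single bond.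

Now, what could one say about the transition state with no computer at hand? The forecaster reasoned that a much more stable product should keep the transition state from being very late. It concluded that the transition state would be central. It expected both N3-C2 and O4-C1 to be partly changed at that point, and it guessed a length for each. For the height of the climb, the forecaster judged that the step would need forcing conditions. It also reasoned that the dimethoxymethyl group would slightly raise the cost of loosening O4-C1, and it guessed a barrier on those grounds.

Keep those expectations in mind while we turn to the calculation. For the energies that come now, unless something else is named, barriers are counted from the reactant at its lowest located minimum and given in electronic energy, in the gas phase, at ωB97M-V/def2-TZVP//B3LYP-D3(BJ)/def2-SVP. Start with the two ends of the path, where the calculation places a reaction energy of -18.6 kcal/mol between the reactant and the product, each at its lowest located minimum, in electronic energy at ωB97M-V/def2-TZVP//B3LYP-D3(BJ)/def2-SVP in the gas phase. The climb itself comes out as a 38.7 kcal/mol barrier above the reactant at its lowest located minimum, in electronic energy at ωB97M-V/def2-TZVP//B3LYP-D3(BJ)/def2-SVP in the gas phase. The blind forecast of 29.0 kcal/mol for the barrier in electronic energy above the reactant at its lowest located minimum at ωB97M-V/def2-TZVP//B3LYP-D3(BJ)/def2-SVP in the gas phase turned out 9.7 kcal/mol too low.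

Next comes the geometry. The reacting atoms form a ring of six atoms at the saddle point, in the chair form. Along the path the bonds change in one stage. Take the breaking bond to begin with, where the optimised structures have O4-C1 at 1.43 Å at the reactant end of the path and O4-C1 at 1.84 Å at the transition state. The forecast of 2.02 Å for O4-C1 turned out 0.18 Å too long. The new bond comes next, with N3-C2 at 1.45 Å at the product end of the path and N3-C2 at 2.06 Å at the transition state. The forecast of 2.28 Å for N3-C2 turned out 0.22 Å too long.

How far have the bonds come at that point? Here, bond orders are Wiberg bond orders in the IAO basis and charges are IAO charges, at B3LYP-D3(BJ)/def2-SVP. The saddle point has N3-C2 with a bond order of 0.38 at the transition state and O4-C1 with a bond order of 0.47. Around C6, the calculation shows C6-O4 with a bond order of 1.31 and N3-C6 with a bond order of 1.56. Around C5, the structure has C1-C5 with a bond order of 1.33 and C5-C2 with a bond order of 1.48. For the oxygen atom, the charges are O4 with a charge of -0.35 e at the reactant end of the path and O4 with a charge of -0.45 e at the transition state. For the nitrogen atom, the pair is N3 with a charge of -0.51 e at the reactant end of the path and N3 with a charge of -0.44 e at the transition state. Now measure the progress of the two main bonds: N3-C2 has covered 39% of the way to its product bond order, and O4-C1 has covered 48% of the way to its product bond order. The two forming and breaking bonds have made 44% of their change in bond order on average. The blind forecast that the transition state would be central holds: the transition state is central.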